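What is the barrier of the step `c1coc(/[CH:6]=[CH:8]/[CH:5]=[CH2:9])c1.O=C[C:4](F)=[CH2:1]>>O=C[C@:4]1(F)[CH2:9][CH:5]=[CH:8][C@H:6](c2ccco2)[CH2:1]1`, and which numbers does that word stand for?

In the four-carbon chain C6, C8, C5, C9, atom C6 bears a furan ring and C9 is a methylene end. In the other molecule, C4 carries a fluorine and the formyl group, and C1 is a methylene end. As drawn, from left to right, this step is a Diels-Alder reaction. The new bonds C9-C4 and C6-C1 form, and the product contains a six-membered ring with a double bond between C5 and C8.

From these structures, the forecaster reasoned that the furan ring would push electron density into the diene. It reasoned that the aldehyde and the fluorine would activate the alkene of the other partner. A polarized, asynchronous approach was thought to lower the barrier further. The forecaster expected the exchange of two pi bonds for two sigma bonds in a new six-membered ring to release energy.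

The setting, unless another is named: electronic energy, ωB97M-V/def2-TZVP//B3LYP-D3(BJ)/def2-SVP, the gas phase, with a barrier measured from the separated molecules.

The calculation finds an 18.0 kcal/mol barrier at ωB97M-V/def2-TZVP//B3LYP-D3(BJ)/def2-SVP in the gas phase, in electronic energy, above the separated molecules. The blind forecast of 14.0 kcal/mol for the barrier in electronic energy above the separated molecules at ωB97M-V/def2-TZVP//B3LYP-D3(BJ)/def2-SVP in the gas phase turned out 4.0 kcal/mol too low.

That figure is only the first kind of energy. With zero-point energy included, the saddle point stands at a 19.7 kcal/mol barrier at ωB97M-V/def2-TZVP//B3LYP-D3(BJ)/def2-SVP in the gas phase, in electronic energy with zero-point energy, above the separated molecules. The enthalpy of activation is the difference in enthalpy between the saddle point and the separated molecules, with zero-point and thermal vibrational energy included. Its value here is an 18.9 kcal/mol barrier at ωB97M-V/def2-TZVP//B3LYP-D3(BJ)/def2-SVP in the gas phase, in enthalpy, above the separated molecules. Turning to free energy, one arrives at a 33.0 kcal/mol barrier at ωB97M-V/def2-TZVP//B3LYP-D3(BJ)/def2-SVP in the gas phase, in free energy (harmonic, 1 atm), above the separated molecules. Treating the low modes after Grimme yields a 33.7 kcal/mol barrier at ωB97M-V/def2-TZVP//B3LYP-D3(BJ)/def2-SVP in the gas phase, in free energy (low modes after Grimme, 1 atm), above the separated molecules. Changing the standard state leaves two values, a 31.1 kcal/mol barrier at ωB97M-V/def2-TZVP//B3LYP-D3(BJ)/def2-SVP in the gas phase, in free energy (harmonic, 1 M), above the separated molecules and a 31.8 kcal/mol barrier at ωB97M-V/def2-TZVP//B3LYP-D3(BJ)/def2-SVP in the gas phase, in free energy (low modes after Grimme, 1 M), above the separated molecules.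

The level of theory is the next question. Here, keeping the structures of the saddle point and of the minima on both sides as B3LYP-D3(BJ)/def2-SVP gave them, the barrier in electronic energy above the separated molecules in the gas phase is 12.3 kcal/mol at B3LYP-D3(BJ)/def2-SVP, 17.4 kcal/mol at M06-2X/def2-TZVP, 12.9 kcal/mol at PBE0-D3(BJ)/def2-TZVP, 17.6 kcal/mol at ωB97X-D/6-311+G(d,p) and 18.0 kcal/mol at ωB97M-V/def2-TZVP. Against the geometry's own level, from B3LYP-D3(BJ)/def2-SVP to M06-2X/def2-TZVP//B3LYP-D3(BJ)/def2-SVP the barrier, counted from the separated molecules, rises by 5.1 kcal/mol; both barriers are in electronic energy in the gas phase. In the same comparison, from B3LYP-D3(BJ)/def2-SVP to ωB97X-D/6-311+G(d,p)//B3LYP-D3(BJ)/def2-SVP the barrier, counted from the separated molecules, rises by 5.3 kcal/mol; both barriers are in electronic energy in the gas phase. For the remaining functional, from B3LYP-D3(BJ)/def2-SVP to PBE0-D3(BJ)/def2-TZVP//B3LYP-D3(BJ)/def2-SVP the barrier, counted from the separated molecules, moves by 0.6 kcal/mol: the two values count as about the same; both barriers are in electronic energy in the gas phase.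

Solvent comes last. For acetonitrile, going from the gas phase to a conductor-like polarizable continuum model of acetonitrile at B3LYP-D3(BJ)/def2-SVP, in electronic energy, moves the barrier, counted from the separated molecules, by 0.2 kcal/mol: the two values count as about the same; going from the gas phase to the SMD (solvation model based on density) continuum model of acetonitrile at B3LYP-D3(BJ)/def2-SVP, in electronic energy, moves the barrier, counted from the separated molecules, by 0.7 kcal/mol: the two values count as about the same. For toluene, going from the gas phase to a conductor-like polarizable continuum model of toluene at B3LYP-D3(BJ)/def2-SVP, in electronic energy, moves the barrier, counted from the separated molecules, by 0.1 kcal/mol: the two values count as about the same; going from the gas phase to the SMD (solvation model based on density) continuum model of toluene at B3LYP-D3(BJ)/def2-SVP, in electronic energy, moves the barrier, counted from the separated molecules, by 0.1 kcal/mol: the two values count as about the same.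

The step leads to the ring product. The path closes with a -42.6 kcal/mol reaction energy at ωB97M-V/def2-TZVP//B3LYP-D3(BJ)/def2-SVP in the gas phase, in electronic energy, between the minima at the two ends of the path. The geometry's own level returns a -35.4 kcal/mol reaction energy at B3LYP-D3(BJ)/def2-SVP in the gas phase, in electronic energy, between the minima at the two ends of the path. The final figure is a -44.6 kcal/mol reaction energy at ωB97M-V/def2-TZVP//B3LYP-D3(BJ)/def2-SVP in the gas phase, in electronic energy, between the separate, relaxed molecules of the two sides. The blind forecast of -38.0 kcal/mol for the reaction energy in electronic energy between the separate, relaxed molecules of the two sides at ωB97M-V/def2-TZVP//B3LYP-D3(BJ)/def2-SVP in the gas phase turned out 6.6 kcal/mol too high.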